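Two bonds have to be made in `C/[CH:9]=[S+:1]/[O-:3].O=C(C1CC1)[CH:2]=[CH2:7]>>C[C@H:9]1[S:1][O:3][C@H:2](C(=O)C2CC2)[CH2:7]1`: C9-C7 and O3-C2. None has to break outright. C9-S1 drops to a single bond, and C7-C2 drops to a single bond. C9 bears a methyl group, C2 bears the cyclopropyl carbonyl group, and C7 is the methylene end of the alkene. In the product, C9, S1, O3, C2 and C7 make up a five-membered ring.

As drawn, from left to right, this step is a 1,3-dipolar cycloaddition of a sulfine (a thiocarbonyl oxide) to an alkene.

What has to be known before any energy can be trusted? The origin of the structures, to begin with. The saddle point and the minima on both sides were optimised at B3LYP-D3(BJ)/def2-SVP, and every further level is a single point on those geometries. At the saddle point the reacting atoms form a ring of five atoms, and the transition state is exo, with the carbonyl group on C2 s-cis to the reacting C7-C2 double bond. A sceptic also wants the convention spelled out: barriers are counted from the separated molecules; unless something else is named they are given in electronic energy, in the gas phase, at B3LYP-D3(BJ)/def2-SVP.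

How high is the barrier at the geometry's own level? The calculation arrives at a barrier in electronic energy above the separated molecules at B3LYP-D3(BJ)/def2-SVP in the gas phase that comes to 4.2 kcal/mol. And what separates the two ends of the step? Here the answer is a reaction energy of -45.3 kcal/mol in electronic energy between the separate, relaxed molecules of the two sides at B3LYP-D3(BJ)/def2-SVP in the gas phase.

Is that barrier a number for this saddle point whatever the level, or does it belong to the level? Only other levels can answer, and the ones that keep the basis set come next, one functional after another.

The neighbour by name has a barrier in electronic energy above the separated molecules at B3LYP/def2-SVP//B3LYP-D3(BJ)/def2-SVP in the gas phase that comes to 13.0 kcal/mol. Across the whole step it has a reaction energy of -37.4 kcal/mol in electronic energy between the separate, relaxed molecules of the two sides at B3LYP/def2-SVP//B3LYP-D3(BJ)/def2-SVP in the gas phase. How large is the shift? In electronic energy in the gas phase, the change from B3LYP-D3(BJ)/def2-SVP to B3LYP/def2-SVP//B3LYP-D3(BJ)/def2-SVP raises the barrier, counted from the separated molecules, by 8.8 kcal/mol.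

The next functional on the same basis set brings a barrier in electronic energy above the separated molecules at ωB97X-D/def2-SVP//B3LYP-D3(BJ)/def2-SVP in the gas phase that comes to 9.3 kcal/mol. Its figure for the whole step is a reaction energy of -50.5 kcal/mol in electronic energy between the separate, relaxed molecules of the two sides at ωB97X-D/def2-SVP//B3LYP-D3(BJ)/def2-SVP in the gas phase. And the shift this time? In electronic energy in the gas phase, the change from B3LYP-D3(BJ)/def2-SVP to ωB97X-D/def2-SVP//B3LYP-D3(BJ)/def2-SVP raises the barrier, counted from the separated molecules, by 5.1 kcal/mol.

Two levels remain, and each changes the basis set as well as the functional. Can a shift then be pinned on one part of a level's name? That question stays open.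

The first of the two returns a barrier in electronic energy above the separated molecules at M06-2X/6-31G(d)//B3LYP-D3(BJ)/def2-SVP in the gas phase that comes to 8.0 kcal/mol. For the whole step it returns a reaction energy of -53.1 kcal/mol in electronic energy between the separate, relaxed molecules of the two sides at M06-2X/6-31G(d)//B3LYP-D3(BJ)/def2-SVP in the gas phase. What is the shift? In electronic energy in the gas phase, the change from B3LYP-D3(BJ)/def2-SVP to M06-2X/6-31G(d)//B3LYP-D3(BJ)/def2-SVP raises the barrier, counted from the separated molecules, by 3.8 kcal/mol.

The second of the two yields a barrier in electronic energy above the separated molecules at PBE0-D3(BJ)/def2-TZVP//B3LYP-D3(BJ)/def2-SVP in the gas phase that comes to 10.9 kcal/mol. Its value for the whole step is a reaction energy of -35.9 kcal/mol in electronic energy between the separate, relaxed molecules of the two sides at PBE0-D3(BJ)/def2-TZVP//B3LYP-D3(BJ)/def2-SVP in the gas phase. One shift is still missing: in electronic energy in the gas phase, the change from B3LYP-D3(BJ)/def2-SVP to PBE0-D3(BJ)/def2-TZVP//B3LYP-D3(BJ)/def2-SVP raises the barrier, counted from the separated molecules, by 6.7 kcal/mol.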